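Which groups sit on or next to the reacting atoms? The reaction as drawn is `O=[C:2]=[CH:6]/[CH:9]=[C:8](/Oc1ccccc1)[CH:4]=[CH2:5]>>O=[C:2]1[CH2:5][CH:4]=[C:8](Oc2ccccc2)[CH:9]=[CH:6]1`. C2 is the central carbon of a ketene, double-bonded to the oxygen and to C6. C5 is the methylene end of a vinyl group, and the vinyl carbon C4 stands on C8, which also bears a phenoxy group through its oxygen. C6 and C9 each carry one hydrogen.

As drawn, from left to right, this step is a six-electron ring closure of a dienylketene to a cyclohexa-2,4-dienone.

What is each molecule? The left side, `[CH2:5]=[CH:4]/[C:8](=[CH:9]\[CH:6]=[C:2]=O)Oc1ccccc1`, is an open chain of six carbons, C2, C6, C9, C8, C4 and C5, with the ketene at one end and the vinyl group at the other. The right side, `O=C1C=CC(Oc2ccccc2)=CC1`, is a six-membered carbon ring with a ketone and two ring double bonds.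

Which bonds are new, and which are gone? C2-C5 forms and closes the ring; it is the one new bond. No bond is lost outright. C2-C6, C9-C8 and C4-C5 each drop to a single bond, while C6-C9 and C8-C4 each rise to a double bond.

What stands at the reacting atoms on the product side? C2 is now the ketone carbon, flanked by C6 and by C5, a ring methylene carbon. The phenoxy-bearing carbon C8 lies across the ring from C2.

A reaction energy is the difference between the minima at the two ends of the path; the comparison is of electronic energies in the gas phase; only the level of the energy changes: the geometries are those of B3LYP-D3(BJ)/def2-SVP.

The reaction energy of this step is -28.1 kcal/mol at M06-2X/def2-TZVP, -30.1 kcal/mol at ωB97M-V/def2-TZVP: a shift of -2.0 kcal/mol.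

For this class (67 counted steps), the median shift is -2.0 kcal/mol, with eight of ten between -2.4 kcal/mol and -1.8 kcal/mol; among those counted, this step lies inside that span.

With a further step of this class in hand, the estimate of the reaction energy at ωB97M-V/def2-TZVP is the value at M06-2X/def2-TZVP less 2.0 kcal/mol, with a margin of 0.4 kcal/mol (how far the span above reaches from its median); the margin tells how well the one level can stand in for the other in this class, not how accurate either is.

Worked on this step, -28.1 kcal/mol less 2.0 kcal/mol makes -30.1 kcal/mol: the value at ωB97M-V/def2-TZVP, to the tenth.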